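Every bond survives this step, and the cyclopropane, the para-chlorophenyl sulfonyl group and both stereocentres of the sulfonamide ring stay as drawn at each end: `O=S(=O)(N1[C@H](CCC[C@H]1CC)C1(CC1)CC([N:4]1[CH2:6][CH2:7][C:3]([CH2:5]CC)([OH:2])[CH2:1][CH2:8]1)=O)c1ccc(cc1)Cl`.

The neural network potential OrbMol v2 supplied both energies and geometries.

We fix our eyes on the ring that moves, the piperidine running C7-C6-N4-C8-C1-C3. The motion is a piperidine ring leaving its chair. Its nitrogen, N4, carries an acyl group, and the methylene beyond that carbonyl leads us to the cyclopropane. The cyclopropane in turn holds the other piperidine, with its ethyl group and its sulfonyl nitrogen. Across the moving ring from N4 sits C3, bearing a hydroxyl group at O2 and a propyl chain that starts at C5. C6 and C7 lie on one side of the ring, C8 and C1 on the other, and all four are plain methylenes.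

The drawing leaves us several questions on the board. Which substituent on C3 points along the ring axis, and which points outward? Is the chair we start from the lower of the pair? What shape does the ring reach at the end of the step? Does N4 change its geometry along the way? How deep is the ring's pucker at each point?

We take them in turn. In the chair, C5 on C3 is axial and O2 on C3 is equatorial. Whether this chair is the lower of the two was not computed. The two minima are a chair and a boat-like form. The sum of the three bond angles at N4 reads 359° at the transition state, against about 355° in the chair and about 360° in the boat-like form. The ring's puckering amplitude reads 0.59 Å in the transition structure, against 0.54 Å in the chair and 0.72 Å in the boat-like form.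

The potential aims to copy ωB97M-V with def2-TZVPD.

With the shapes on the board, we now write the energies beside them.

Gas-phase electronic energy is meant, measured from the starting form.

Leaving the chair, the ring climbs a 4.4 kcal/mol barrier.

The path started from a single initial conformer.

We now stand on the far side of the transition state and read the remaining numbers. The boat-like form faces a return barrier of 3.0 kcal/mol. The second minimum sits 1.4 kcal/mol above the first.

The opposite chair lies beyond this step and was not calculated.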